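Reactant end of the path, every bond still as drawn: `COC(=O)[C:1]#[N+:5][N-:9]C.COCC[C:4]#[CH:2]>>COCC[c:4]1[n:9](C)[n:5][c:1](C(=O)OC)[cH:2]1`.

As drawn, from left to right, this step is a 1,3-dipolar cycloaddition of a nitrile imine to an alkyne.

Reading the first partner, `C[N-:9][N+:5]#[C:1]C(=O)OC`: C1 carries the ester group and is triple-bonded to N5, which has the formal plus charge. N5 is joined to N9, which has the formal minus charge and carries the methyl group. Reading the second partner, `[CH:2]#[C:4]CCOC`: C2 is the terminal alkyne carbon and keeps its hydrogen, while C4 carries the chain, two methylene groups running out to the methoxy oxygen. C2-C4 is the alkyne triple bond.

Two bonds form: C1-C2 and N9-C4. Note to self, watch the pairing: C1 goes to the terminal carbon, and N9 goes to the carbon with the chain. The drawn product `COCC[c:4]1[cH:2][c:1](C(=O)OC)[n:5][n:9]1C` has a ring of five atoms, running C1, C2, C4, N9, N5 and back to C1. The ester group stays on C1, and the chain on C4 now stands next to the methylated N9. C1-N5 and C2-C4, both triple as drawn in the partners, are now ring bonds.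

To pin down for this step: the place of the transition state on the path, the height of the climb, and the sequence of the two new bonds.

The setting, unless another is named: electronic energy, B3LYP-D3(BJ)/def2-SVP, the gas phase, with a barrier measured from the complex of the two partners. The bond orders are of Wiberg's kind, in the IAO basis.

Where does the transition state lie? 17% of the stretch of the path in which the bonds change lies before the transition state.

How far have C1-C2 and N9-C4 come by then? The two forming bonds have made 14% of their change in bond order at the transition state, on average: by that measure (under 40% early, over 60% late) it is early; where it lies on the way, in per cent of the stretch, is another measure.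

How high is the climb to the transition state? The path's own figure is a barrier that comes to 8.5 kcal/mol above the complex of the two partners, in electronic energy at B3LYP-D3(BJ)/def2-SVP in the gas phase. Beside it stands a barrier that comes to 11.6 kcal/mol above the complex of the two partners, in electronic energy at ωB97M-V/def2-TZVP//B3LYP-D3(BJ)/def2-SVP in the gas phase.

Now the atoms themselves, C1 with C2 and N9 with C4. 17% of the way along the stretch of the path in which the bonds change, the electronic energy at B3LYP-D3(BJ)/def2-SVP in the gas phase lies 8.5 kcal/mol above the complex of the two partners; C1-C2 measures 2.25 Å (bond order 0.24), N9-C4 measures 2.59 Å (0.13).

Do C1-C2 and N9-C4 change together or one after the other? Along the path N9-C4 lags behind C1-C2. C1-C2 is half changed at 38% of the stretch of the path in which the bonds change, and N9-C4 is half changed at 60% of that stretch. The path has a single stage.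

Next stop, the same two pairs, C1 with C2 and N9 with C4. 97% of the way along the stretch of the path in which the bonds change, the electronic energy at B3LYP-D3(BJ)/def2-SVP in the gas phase lies 86.9 kcal/mol below the complex of the two partners; C1-C2 measures 1.44 Å (bond order 1.25), N9-C4 measures 1.53 Å (1.12). At 97% of that stretch the path is not yet at its end: the energy there lies 21.2 kcal/mol above the minimum at the product end of the path. For the step as drawn, the calculation has a reaction energy that comes to -108.1 kcal/mol between the minima at the two ends of the path, in electronic energy at B3LYP-D3(BJ)/def2-SVP in the gas phase.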